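On seeing `CC[N+:6](=[CH2:3])[O-:9].C[C:4]#[C:7]C=O>>CC[N:6]1[CH2:3][C:7](C=O)=[C:4](C)[O:9]1`, the forecaster thought of the aldehyde group on C7 as the feature that would steer the step. The step drawn here, read from left to right, is a 1,3-dipolar cycloaddition of a nitrone to an alkyne. In this drawing, partner A is `[CH2:3]=[N+:6]([O-:9])CC`, which bears C3, N6 and O9, and partner B is `C[C:4]#[C:7]C=O`, which bears C4 and C7. Two bonds form, C3-C7 and O9-C4, and the product carries a five-membered ring of C3, N6, O9, C4 and C7, with the methyl group on C4 and the aldehyde group on C7. C3 carries no substituent apart from its hydrogens, and the ethyl group stays on N6.

The forecaster reasoned that the aldehyde group would draw electron density out of the triple bond. The forecaster thought that C3 was the softer end of the dipole, and that C7 could spread developing charge onto the carbonyl oxygen. On that reasoning, C3-C7 should be the shorter forming bond at the transition state. The forecaster expected O9-C4 to stay noticeably longer, because oxygen was the harder end and the methyl group on C4 would delay closure there. The forecaster reasoned that the unsubstituted C3 and the activated triple bond would ease the addition, and that the methyl group on C4 would raise the barrier somewhat. The forecaster concluded that a strongly exothermic ring closure should pass through an early transition state with long forming bonds.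

In the calculation, the path has a single stage, and its saddle point has a single imaginary frequency of 375i cm-1. For the energies that come next, the level is ωB97M-V/def2-TZVP//B3LYP-D3(BJ)/def2-SVP in the gas phase, the energies are given in electronic energy and a barrier is counted from the separated molecules, unless something else is named. Distortion of each partner and their attraction at the transition state stand in one balance: the 11.9 kcal/mol of electronic energy to distort partner A, the 12.0 kcal/mol of electronic energy to distort partner B and the electronic interaction energy of -21.3 kcal/mol between them add up to the barrier of 2.6 kcal/mol in electronic energy above the separated molecules at B3LYP-D3(BJ)/def2-SVP in the gas phase. The calculation's main figure for the climb is a 7.5 kcal/mol barrier in electronic energy above the separated molecules at ωB97M-V/def2-TZVP//B3LYP-D3(BJ)/def2-SVP in the gas phase. The blind forecast of 13.0 kcal/mol for the barrier in electronic energy above the separated molecules at ωB97M-V/def2-TZVP//B3LYP-D3(BJ)/def2-SVP in the gas phase turned out 5.5 kcal/mol too high. For the step as a whole, the calculation has a reaction energy that comes to -59.6 kcal/mol in electronic energy between the separate, relaxed molecules of the two sides at ωB97M-V/def2-TZVP//B3LYP-D3(BJ)/def2-SVP in the gas phase.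

The geometry comes next. The optimised saddle point has C3-C7 at 2.28 Å at the transition state, against C3-C7 at 1.51 Å at the product end of the path. The blind forecast of 2.15 Å for C3-C7 at the transition state turned out 0.13 Å too short, which counts as a hit. The carbon-oxygen contact stands at O9-C4 at 1.93 Å, against O9-C4 at 1.34 Å at the product end of the path. On this second distance, the blind forecast of 2.40 Å for O9-C4 at the transition state turned out 0.47 Å too long.

Between the two molecules, the frontier orbitals offer two pairings, and the gap from the HOMO of partner A to the LUMO of partner B at B3LYP-D3(BJ)/def2-SVP, 4.3 eV, is smaller than the gap from the HOMO of partner B to the LUMO of partner A at B3LYP-D3(BJ)/def2-SVP, 6.7 eV. Bond orders are Wiberg bond orders in the IAO basis and charges are IAO charges, at B3LYP-D3(BJ)/def2-SVP. On the charge between the partners, partner A has given up 0.12 e of charge at the transition state. How far have the bonds come? The saddle point has a C3-C7 bond order of 0.28 at the transition state and an O9-C4 bond order of 0.41. Within the partners, the transition state has a C3-N6 bond order of 1.45, a C7-C4 bond order of 2.30 and an N6-O9 bond order of 1.18. Measured along the whole path, C3-C7 has made 29% of its change in bond order, and O9-C4 has made 36% of its change in bond order. The two forming bonds have made 32% of their change in bond order on average. On the position of the saddle point along the path, the blind forecast that the transition state would be early holds: the transition state is early.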